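Notes to self, starting with the groups at the reacting atoms, straight off the drawing: `C[C:6](C)([C:3]#[CH:9])[O:1][S@:5](=O)c1ccc(C(F)(F)F)cc1>>C[C:6](C)=[C:3]=[CH:9][S:5](=O)(c1ccc(C(F)(F)F)cc1)=[O:1]`.

As drawn, from left to right, this step is a [2,3] rearrangement of a propargyl sulfinate to an allenyl sulfone.

Left side. C6 carries two methyl groups, the alkyne carbon C3 and the sulfinate oxygen O1. C3 is the inner alkyne carbon, and C9, the terminal one, bears a single hydrogen. O1 is also bonded to S5, which is drawn as a stereocentre. Besides O1, S5 holds another oxygen, double-bonded, and a phenyl ring with a trifluoromethyl group para to S5.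

Right side. This molecule is an allene along C6, C3 and C9. The two methyl groups are on C6, and C9 bears its hydrogen and the sulfonyl sulfur S5. S5 is a sulfone centre here, bonded to two oxygens, the aryl ring and C9, with no stereo mark drawn on it. One of those two oxygens is O1.

Bonds now. C9-S5 is the new bond on the product side, and C6-O1 is gone. The chain S5, O1, C6, C3, C9 holds five atoms, and the new bond joins its two ends. C3-C6 rises to a double bond. O1-S5 rises to a double bond as well. C9-C3 is triple on the left and double on the right.

Each reaction energy is taken between the reactant and the product, each at its lowest located minimum; the energies are electronic, in the gas phase; both levels are run on one set of geometries, from B3LYP-D3(BJ)/def2-SVP.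

At M06-2X/def2-TZVP this step's reaction energy is -10.5 kcal/mol; at ωB97M-V/def2-TZVP it is -13.0 kcal/mol: a shift of -2.5 kcal/mol.

In this class, with 85 steps counted, the median shift is -3.1 kcal/mol, with eight of ten between -3.6 kcal/mol and -2.5 kcal/mol; this step, one of those counted, lies at the upper end of that span.

Given a further step of the class, its reaction energy at M06-2X/def2-TZVP less 3.1 kcal/mol stands for the one at ωB97M-V/def2-TZVP, allowing 0.6 kcal/mol, that span's farthest reach from its median; the margin is on the shift between the two levels alone, not on how accurate either level is.

For this step the rule yields -10.5 kcal/mol less 3.1 kcal/mol, that is -13.6 kcal/mol, against -13.0 kcal/mol at ωB97M-V/def2-TZVP; the two values lie 0.6 kcal/mol apart, inside the margin; if the 3.1 kcal/mol is left out, the gap comes to 2.5 kcal/mol.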